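`FC(F)(F)c1ccc(/[CH:3]=[CH:2]/[CH2:4][SiH3:9])cc1>>FC(F)(F)c1ccc([C@@H:3]([CH:2]=[CH2:4])[SiH3:9])cc1`

`c1ccc(C/[CH:3]=[CH:2]/[CH2:4][SiH3:9])cc1>>c1ccc(C[C@@H:3]([SiH3:9])[CH:2]=[CH2:4])cc1`

One class holds both reactions shown: taken from left to right as drawn, either one is a 1,3-silyl shift of an allylsilane.

The 4-(trifluoromethyl)phenyl member and the benzyl member share one reacting frame: a silyl group with its silicon atom Si9, and a chain of three carbon atoms, C4, C2 and C3. On the left-hand side of each reaction, Si9 is bonded to the methylene carbon C4, and C2 and C3 are joined by a double bond drawn trans. On the right-hand side, Si9 is bonded to C3, and C4 is a terminal methylene carbon. The bond Si9-C3 is new on the right-hand side, and the bond Si9-C4 is gone. C2-C3 drops to a single bond, and C4-C2 rises to a double bond. C3 is drawn there as a stereocentre, carrying Si9, C2, a hydrogen atom and the group that varies. That group is the one change between the two reactions, and on both sides it stands directly on C3, an atom whose bonds change. In the 4-(trifluoromethyl)phenyl member, a ring carbon is bonded to C3, and the trifluoromethyl group stands para to that carbon, on the ring. In the benzyl member, a methylene carbon is bonded to C3 and carries the phenyl ring.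

Reaction energies are ranked with their signs, the more negative being the lower, and not ranked at 1.0 kcal/mol or less apart; the same structures, optimised at B3LYP-D3(BJ)/def2-SVP, are used for both kinds of energy, and the harmonic frequencies come from that level; only the kind of energy changes; level and medium stay B3LYP-D3(BJ)/def2-SVP and the gas phase; a reaction energy is, for both members, the difference between the reactant and the product, each at its lowest located minimum, left-hand side subtracted from right-hand side; the conditions behind a free energy are an ideal gas at 1 atm for each molecule, and 298.15 K.

In electronic energy the 4-(trifluoromethyl)phenyl member shows a reaction energy of 6.5 kcal/mol, the benzyl member one of 3.2 kcal/mol: the benzyl member is lower in reaction energy by 3.3 kcal/mol.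

Taken in free energy, the reaction energy is 6.9 kcal/mol in the 4-(trifluoromethyl)phenyl member's case and 4.5 kcal/mol in the benzyl member's: the benzyl member is lower in reaction energy by 2.4 kcal/mol.

Subtracting the 4-(trifluoromethyl)phenyl member's reaction energy from the benzyl member's gives the energy of a formal exchange: the benzyl member's reaction forwards, the 4-(trifluoromethyl)phenyl member's backwards.

The 4-(trifluoromethyl)phenyl member's reaction energy shifts by +0.4 kcal/mol between electronic energy and free energy; the benzyl member's shifts by +1.3 kcal/mol; the difference between the two changes by 0.9 kcal/mol, from -3.3 kcal/mol to -2.4 kcal/mol.

For this class the count runs over 241 pairs, which draw on 183 reactions: 0.4 kcal/mol is the median size of a difference's change, 0.4 kcal/mol that of a reaction energy's shift; in eight pairs out of ten the change is 0.9 kcal/mol or less; 133 pairs can be ranked in electronic energy, and in free energy the ranking is unchanged in 111, reversed in none and lost, as too close, in 22; that count includes this pair.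

For a pair of the class that was not counted, the difference in electronic energy is kept as the estimate in free energy, with 0.9 kcal/mol either way covering eight cases out of ten; of the 133 ranked pairs the ranking survives in 111; here the difference is no steadier than a single reaction energy, whose median shift is 0.4 kcal/mol against 0.4 kcal/mol; what is measured is the change of the kind of energy, not the error of the harmonic treatment.

The rule, applied to this pair, misses by 0.9 kcal/mol, within the 0.9 kcal/mol allowed; in electronic energy as in free energy, the lower reaction energy belongs to the benzyl member.

How often such an estimate holds was counted on some computed cases of the class; for further cases it may hold less often.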